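`CC(=O)[N-:6][N+:7](C)=[CH2:3].CO[C:9]#[CH:5]>>CO[C:9]1=[CH:5][CH2:3][N:7](C)[N:6]1C(C)=O`

`CC(=O)[N-:6][N+:7](C)=[CH2:3].C[C:9]#[CH:5]>>CC(=O)[N:6]1[N:7](C)[CH2:3][CH:5]=[C:9]1C`

The pair shown is made of two reactions of a single class: from left to right as drawn, a 1,3-dipolar cycloaddition of an azomethine imine to an alkyne each time.

Same in both members: the left-hand side pairs the azomethine imine with a terminal alkyne. In the imine, C3 is a methylene end, double-bonded to N7; N7 carries a methyl group and a formal plus charge and is bonded to N6, which carries an acetyl group and a formal minus charge. In the alkyne, C5 holds the hydrogen and is triple-bonded to C9. The right-hand side is one neutral molecule with a five-membered ring, read round as N6, N7, C3, C5, C9. It has two bonds that the left-hand side lacks: C3-C5 forms, and N6-C9 forms. C3-N7 drops to a single bond. C5-C9 drops to a double bond. Now the one thing that differs: the methoxy member has a methoxy group on C9, bonded through its oxygen, and the methyl member has a methyl group on C9. Note where it sits: directly on an atom whose bonds change, on both sides. On the left that atom is the substituted alkyne carbon; on the right it is the ring carbon bonded to N6 and double-bonded to C5.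

Right-hand side less left-hand side, taken between the separate, relaxed molecules of the two sides: that is either member's reaction energy; the structures of reactants and products were optimised once, at B3LYP-D3(BJ)/def2-SVP, and both levels use them; reaction energies are ranked with their signs, the more negative being the lower, and not ranked at 1.0 kcal/mol or less apart; the reaction energies compared are electronic ones, for the gas phase.

At B3LYP/def2-SVP the reaction energy of the methoxy member is -63.1 kcal/mol and that of the methyl member -56.6 kcal/mol, so that the methoxy member lies 6.5 kcal/mol lower.

The methoxy member has a reaction energy of -70.3 kcal/mol at B3LYP-D3(BJ)/def2-SVP, the methyl member one of -64.1 kcal/mol, so that the methoxy member lies 6.2 kcal/mol lower.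

The methyl member's reaction energy less the methoxy member's equals the energy of an exchange on paper, in which the methyl member's reaction runs forwards and the methoxy member's backwards.

The methoxy member's reaction energy shifts by -7.2 kcal/mol between B3LYP/def2-SVP and B3LYP-D3(BJ)/def2-SVP; the methyl member's shifts by -7.5 kcal/mol; the difference between the two changes by 0.3 kcal/mol, from +6.5 kcal/mol to +6.2 kcal/mol.

In this class, where 79 pairs of 92 reactions are counted, 0.7 kcal/mol is the median size of a difference's change, 7.5 kcal/mol that of a reaction energy's shift; in eight pairs out of ten the change is 1.0 kcal/mol or less; 63 pairs can be ranked at B3LYP/def2-SVP, and at B3LYP-D3(BJ)/def2-SVP the ranking is unchanged in 55, reversed in none and lost, as too close, in 8; this pair is part of that count.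

For one more pair from the class, no correction is applied: the difference at B3LYP/def2-SVP is taken over at B3LYP-D3(BJ)/def2-SVP, and eight times out of ten that misses by 1.0 kcal/mol or less; in 55 of the 63 ranked pairs the lower member stays the same; the 0.7 kcal/mol of a difference compares with 7.5 kcal/mol for a reaction energy on its own: at least double; what is measured is the change of level, not the error of either level.

Held against that rule, this pair's difference changes by 0.3 kcal/mol, within the rule's 1.0 kcal/mol; the methoxy member stays the lower member, at B3LYP/def2-SVP and at B3LYP-D3(BJ)/def2-SVP.

How often such an estimate holds was counted on some computed cases of the class; for further cases it may hold less often.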